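The reactant side as drawn holds two molecules: a diazo ketone, an acetyl group on a carbon that carries the terminal diazo unit, and a trans enal, an ethyl group at one alkene end and an aldehyde group at the other.

`CC(=O)[CH:5]=[N+:2]=[N-:3].CC/[CH:6]=[CH:1]/C=O>>CC[C@@H:6]1[C@H:5](C(C)=O)[N:2]=[N:3][C@H:1]1C=O`

Two bonds form, C5-C6 and N3-C1, and the product as drawn is a five-membered ring that keeps a nitrogen-nitrogen double bond. In the calculation at the reactant end of the path the two partners lie side by side in one complex.

The IAO charges on the labelled atoms, at B3LYP-D3(BJ)/def2-SVP, in e, each at the reactant end of the path, at the transition state and at the product end: C5 -0.26, -0.15, -0.09; N2 0.24, 0.12, -0.11; N3 -0.09, -0.04, -0.11; C6 -0.04, -0.08, -0.12; C1 -0.23, -0.23, -0.09.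

N2 is the middle nitrogen of the diazo unit, drawn with a formal positive charge, between the diazo carbon and the terminal nitrogen; among the labelled atoms N2 has become more negative by 0.12 e on the way to the transition state, more than any other. C5 is the diazo carbon, with the acetyl group on one side and N2 on the other; among the labelled atoms C5 has become more positive by 0.11 e on the way to the transition state, more than any other. Of the whole shift in charge on the labelled atoms the larger part lies after the transition state.

The Wiberg bond orders (IAO basis, at B3LYP-D3(BJ)/def2-SVP) of the bonds that change, again at the reactant end of the path, the transition state and the product end: C5-C6 0.00, 0.45, 0.96; N3-C1 0.00, 0.27, 0.96; C5-N2 1.37, 1.18, 0.98; C6-C1 1.80, 1.41, 0.98; N2-N3 2.40, 2.32, 1.96.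

C5-C6 joins the diazo carbon to the alkene carbon that carries the ethyl group, and N3-C1 joins the terminal nitrogen to the alkene carbon next to the aldehyde group. By the computed orders, among the bonds that form or break the one furthest along at the transition state is C5-C6, which forms, at 46% of its change in bond order; the one least far along is N3-C1, which forms, at 29%.

The Wiberg orders of an atom's own changing bonds, summed at the reactant end of the path, then at the transition state, then at the product end: N2 (C5-N2 and N2-N3): 3.77, 3.50, 2.94, with a value at the transition state that is neither its lowest nor its highest by as much as 0.10; C5 (C5-C6 and C5-N2): 1.37, 1.63, 1.94, with a value at the transition state that is neither its lowest nor its highest by as much as 0.10.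

For the five reacting atoms to close their ring at the transition state, the calculation gives a barrier of 16.1 kcal/mol in electronic energy above the separated molecules at ωB97M-V/def2-TZVP//B3LYP-D3(BJ)/def2-SVP in the gas phase.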